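`O=[N+]([O-])c1cccc([C@@H:7]2[CH:5]=[C:2](C(F)(F)F)[O:3]2)c1`

A: Read the reactant as drawn. Its oxygen ring has four members, and one ring carbon is doubly bonded to its neighbour.
B: What hangs on the atoms?
A: C2 bears the trifluoromethyl group and is joined to O3 and C5. C5 bears one hydrogen beyond its two ring neighbours. C7 bears one hydrogen and the aryl ring, which carries a nitro group meta to C7, and C7 closes the ring through O3. The drawing marks C7 as a stereocentre.
B: Is the nitro group attached to any atom of the four-membered ring?
A: It is attached to the aryl ring alone.
B: Write out the step.
A: Here it is, from left to right: `O=[N+]([O-])c1cccc([C@@H:7]2[CH:5]=[C:2](C(F)(F)F)[O:3]2)c1>>O=[N+]([O-])c1cccc(/[CH:7]=[CH:5]/[C:2](C(F)(F)F)=[O:3])c1`.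
B: What must change?
A: O3-C7 breaks, and the ring is lost. C2-C5 drops to a single bond. O3-C2 rises to a double bond. C5-C7 rises to a double bond. C2 ends up as a carbonyl carbon bearing the trifluoromethyl group, and C7 as an alkene carbon bearing the aryl ring.
B: So one bond is drawn as breaking, and the others change their drawn order?
A: Yes, and no new bond joins two atoms that stood apart.
B: What name does the step go by?
A: The step drawn here, read from left to right, is a four-electron ring opening of a 2H-oxete.
B: And the terms for the numbers?
A: Unless something else is named, an energy here is an electronic energy at B3LYP-D3(BJ)/def2-SVP in the gas phase, and a barrier is counted from the minimum at the reactant end of the path. Further, by bond order is meant the Wiberg bond order in the IAO basis, by charge the IAO charge.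
B: Then follow the path. Watch O3-C7.
A: At O3-C7, the point at 25% of the stretch of the path in which the bonds change has an electronic energy at B3LYP-D3(BJ)/def2-SVP in the gas phase of 11.3 kcal/mol above the minimum at the reactant end of the path, with 1.74 Å for O3-C7 (bond order 0.75).
B: Where does the transition state lie?
A: 55% of the stretch of the path in which the bonds change lies before the transition state.
B: How high does it stand?
A: The calculation gives a 16.8 kcal/mol barrier in electronic energy above the minimum at the reactant end of the path at B3LYP-D3(BJ)/def2-SVP in the gas phase. Beside it stands a 20.9 kcal/mol barrier in electronic energy above the minimum at the reactant end of the path at ωB97M-V/def2-TZVP//B3LYP-D3(BJ)/def2-SVP in the gas phase.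
B: How far has the breaking bond come at that saddle point?
A: At the transition state the breaking bond stands at 49% of its change in bond order; under 40% counts as early and over 60% as late, so it is central; the per cent of the stretch measures something else, the place on the way.
B: And where does O3-C7 reach half of its change?
A: O3-C7 reaches half of its change at 56% of the stretch of the path in which the bonds change. Along the path the bonds change in one stage.
B: Stay with O3-C7 beyond the transition state.
A: At O3-C7, the point at 74% of the stretch of the path in which the bonds change has an electronic energy at B3LYP-D3(BJ)/def2-SVP in the gas phase of 13.8 kcal/mol above the minimum at the reactant end of the path, with 2.12 Å for O3-C7 (bond order 0.27). The path goes on beyond the point at 74% of that stretch: the energy there is still 46.4 kcal/mol above the minimum at the product end of the path. The step has a reaction energy of -32.6 kcal/mol in electronic energy between the minima at the two ends of the path at B3LYP-D3(BJ)/def2-SVP in the gas phase.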